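I start from the drawing: `COC(=O)O[C:3]1=[C:8](C(=O)OC)[C@@H:6]2O[C@H:9]1[CH:7]=[CH:2]2>>COC(=O)O[C:3]#[C:8]C(=O)OC.o1[cH:6][cH:2][cH:7][cH:9]1`

The forecaster pictured a furan unit joined across an alkyne. The step drawn here, read from left to right, is a retro-Diels-Alder loss of an alkyne from a 7-oxanorbornadiene to a furan.

I read the left side. C3 and C8 are joined by a double bond. C3 carries the carbonate oxygen. C8 carries the ester group. A bridging oxygen links C6 and C9, and C2 and C7 share a double bond. On the right, C3-C8 is drawn triple. The bridging oxygen, C6, C2, C7 and C9 end up as the furan ring. C6-C8 and C9-C3 must break.

Now the forecast. The forecaster reasoned that regaining the furan ring should make the step comparatively easy for a bond-breaking process. It expected a barrier lower than for a step without that help. The forecaster reasoned that the ester on C8 would conjugate better than the carbonate oxygen on C3. C6-C8 should therefore run slightly ahead and be a little longer than C9-C3 at the transition state. Both bonds should be stretched well beyond a single bond and still be short of broken. The forecaster concluded that the transition state would be central.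

Now the calculation. I commit to the lengths and take the bond on the ester side. The optimised structures have C6-C8 at 1.55 Å at the reactant end of the path and C6-C8 at 2.55 Å at the transition state. The forecast of 2.20 Å for C6-C8 came out 0.35 Å too short.

I move to the bond on the carbonate side. Here I read C9-C3 at 1.54 Å at the reactant end of the path and C9-C3 at 1.93 Å at the transition state. The forecast of 2.12 Å for C9-C3 came out 0.19 Å too long.

Lengths are settled. Next I want the electrons. By bond order is meant the Wiberg bond order in the IAO basis, by charge the IAO charge, at B3LYP-D3(BJ)/def2-SVP. The two breaking bonds show a C6-C8 bond order of 0.21 at the transition state and a C9-C3 bond order of 0.47. The alkyne link shows a C3-C8 bond order of 2.27. Inside the future furan ring I find a C6-C2 bond order of 1.39, a C2-C7 bond order of 1.49 and a C7-C9 bond order of 1.27.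

How far has each breaking bond come? C6-C8 has covered 79% of the way to its product bond order. C9-C3 has covered 51% of the way to its product bond order. The two breaking bonds have made 65% of their change in bond order on average. The blind forecast that the transition state would be central does not hold: this is a late transition state.

Now the sequence. Along the path C6-C8 changes before C9-C3. I check the saddle point itself, which has a single imaginary frequency of 389i cm-1. Of the stretching of the two breaking bonds in the imaginary mode, C9-C3 makes up 82%. The path has a single stage.

One more look, at the alkyne carbons. On C3 I see a charge of 0.24 e on C3 at the reactant end of the path and a charge of 0.14 e on C3 at the transition state. On C8 I see a charge of -0.13 e on C8 at the reactant end of the path and a charge of -0.16 e on C8 at the transition state.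

Energies remain. Unless something else is named, an energy here is an electronic energy with zero-point energy at ωB97M-V/def2-TZVP on geometries from B3LYP-D3(BJ)/def2-SVP in the gas phase, and a barrier is counted from the minimum at the reactant end of the path. I note a 22.4 kcal/mol reaction energy in electronic energy with zero-point energy between the minima at the two ends of the path at ωB97M-V/def2-TZVP//B3LYP-D3(BJ)/def2-SVP in the gas phase. For the climb itself the calculation gives a barrier in electronic energy with zero-point energy above the minimum at the reactant end of the path at ωB97M-V/def2-TZVP//B3LYP-D3(BJ)/def2-SVP in the gas phase that comes to 46.7 kcal/mol. The blind forecast of 30.0 kcal/mol for the barrier in electronic energy with zero-point energy above the minimum at the reactant end of the path at ωB97M-V/def2-TZVP//B3LYP-D3(BJ)/def2-SVP in the gas phase came out 16.7 kcal/mol too low.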